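Let us begin with what stands on the board: `c1(cc2nonc2cc1)/[CH:4]=[CH:8]/C(=O)c1ccc(Cl)cc1.[CH:6]1=[CH:7][CH:2]=[CH:3]C1.c1(C(F)(F)F)cc(cc(NC(Nc2cc(cc(C(F)(F)F)c2)C(F)(F)F)=S)c1)C(F)(F)F>>c1(Cl)ccc(C([C@H:8]2[C@H:3]3C[C@H:6]([CH:7]=[CH:2]3)[C@@H:4]2c2ccc3c(non3)c2)=O)cc1.FC(F)(c1cc(NC(Nc2cc(cc(C(F)(F)F)c2)C(F)(F)F)=S)cc(c1)C(F)(F)F)F`. The substrate carries the double bond C8-C4, with the ketone on C8 and the fused bicyclic aryl group on C4. The cyclopentadiene has the double bonds C6-C7 and C2-C3, joined through C7-C2. The diaryl thiourea stands unchanged on both sides as drawn. In the product C4-C6 and C8-C3 are new bonds. C7-C2 becomes a double bond, while C8-C4, C6-C7 and C2-C3 each drop to a single bond.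

The drawing shows a Diels-Alder reaction of an unsaturated carbonyl compound with a thiourea beside it.

Before we look at any number, we take up a blind forecast. The forecaster had the drawings, the changing bonds, the method and what was asked, and no number. The forecaster reasoned that the diaryl thiourea would grip the ketone oxygen and lower the acceptor orbital of the substrate. The forecaster argued that the aryl group on C4 should make the alkene less reactive, but the fused oxadiazole ring should make it a better acceptor. The forecaster judged that the diene would pay no penalty for its shape. The forecaster inferred a figure for the barrier from these points.

The forecaster reasoned that C4 should carry the largest acceptor coefficient as the beta carbon. The forecaster expected C4-C6 to be the shorter new bond at the saddle point, and C8-C3 should be the longer one. The forecaster pictured negative charge building on the carbonyl unit, which the thiourea should stabilise. The forecaster thought the aryl group on C4 would slightly oppose that imbalance.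

Now we turn to the calculation. Energies and geometries stem from a neural network potential named OrbMol v2. The potential stands in for ωB97M-V/def2-TZVPD. A small network trained on similar steps at the potential's target DFT level corrected both geometries and energies. For all that comes next, counting starts at the reactant-side minimum, in gas-phase electronic energy; at the reactant end the molecules lie together as a single complex.

How high is the barrier? We write up an activation barrier of 17.2 kcal/mol. On that height, the blind guess of 15.0 kcal/mol for the barrier ended up 2.2 kcal/mol too low. For the step as a whole we note a -18.2 kcal/mol reaction energy between the minima at either end, where the products stay together as one complex. Only one starting conformer and arrangement of the partners was followed.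

What does the saddle point look like? A word on our scale: the Wiberg bond orders were taken from GFN2-xTB. The two bonds that form show a bond order of 0.36 for C4-C6 at the saddle point and a bond order of 0.22 for C8-C3. The double bond of the substrate comes in with a bond order of 1.40 for C8-C4. Around the diene we read a bond order of 1.42 for C6-C7, a bond order of 1.40 for C7-C2 and a bond order of 1.50 for C2-C3.

Now the distances, with the product as our yardstick: it has a C4-C6 distance of 1.57 Å at the product end and C8-C3 at 1.58 Å at the product end of the path. Back at the transition state, the optimised structure shows C4-C6 measuring 2.11 Å at the saddle. On this bond, the forecast of 2.08 Å for C4-C6 proved 0.03 Å too short. Its partner on the board shows C8-C3 of length 2.37 Å in the transition state. The forecast of 2.60 Å for C8-C3 ended up 0.23 Å too long. Not drawn is a hydrogen bond at all three points, from a hydrogen on nitrogen of the diaryl thiourea to a carbonyl oxygen. The carbonyl group on the alkene lies away from the diene (exo), and the other approach is not told here.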